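Which bonds have to be made and broken between the labelled atoms of `C[C:2](c1ccccc1)=[N+:4]=[N-:3].N#C[C:5]#[CH:9]>>C[C@@:2]1(c2ccccc2)[N:4]=[N:3][C:5](C#N)=[CH:9]1`, and how high is the barrier of this step?

As drawn, from left to right, this step is a 1,3-dipolar cycloaddition of a diazo compound to an alkyne.

Two bonds have to be made, C2-C9 and N3-C5, and no bond breaks outright. In the diazo compound, C2 is joined by a double bond to N4, and N4 by a double bond to N3, so the three atoms form a chain. N4 carries the formal positive charge and N3 the formal negative charge. C2 also bears a methyl group and a phenyl group, and it has no hydrogen. In the alkyne, C5 and C9 are joined by a triple bond. C5 bears the cyano group and C9 bears a single hydrogen.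

The two ends of the chain, C2 and N3, are the atoms that bond to the alkyne. As drawn, C2 bonds to the hydrogen-bearing C9, and N3 bonds to the cyano-bearing C5. C2-N4 drops to a single bond. C9-C5 drops to a double bond. N4-N3 is drawn as a double bond on both sides of the arrow. At the saddle point the reacting atoms form a ring of five atoms.

The product holds a new five-membered ring, closed by C2-C9 and N3-C5, and it carries no formal charges. C2 now bears the methyl group, the phenyl group, N4 and C9, and it is drawn with one defined configuration.

Barriers from the separated molecules, in electronic energy, in the gas phase, on geometries optimised at B3LYP-D3(BJ)/def2-SVP.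

-1.7 kcal/mol: by so much this step's barrier moves from M06-2X/def2-TZVP, 11.3 kcal/mol, to ωB97M-V/def2-TZVP, 9.6 kcal/mol.

The 226 steps of its class computed alike show -1.9 kcal/mol in the median for that change, eight of ten between -2.4 kcal/mol and -1.4 kcal/mol: this step lies inside that span.

A next step of this class computed alike: its barrier at M06-2X/def2-TZVP plus the class's median, give or take 0.5 kcal/mol, is what to expect at ωB97M-V/def2-TZVP: it held in eight of ten or more of these steps.

For this step too the sum came within the allowance: 9.4 kcal/mol, 0.2 kcal/mol from its barrier at ωB97M-V/def2-TZVP.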